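`CCO[C@@H:6]1[C:8](=O)[CH:7]=[C:9]1OC`

Let's start with what you can read straight off the drawing. The reactant is a ring of four carbons, and it carries an ethoxy group, a methoxy group and a carbonyl oxygen. C6 holds the ethoxy group and one hydrogen. C9, its neighbour in the ring, holds the methoxy group. C8, the other neighbour of C6, is the carbonyl carbon. C7 holds one hydrogen and stands between C8 and C9, joined to C9 by the double bond of the ring. Here is the step, written out with its labels: `CCO[C@@H:6]1[C:8](=O)[CH:7]=[C:9]1OC>>CCO/[CH:6]=[C:9](\OC)[CH:7]=[C:8]=O`. The step drawn here, read from left to right, is an electrocyclic ring opening of a cyclobutenone to a vinylketene.

Now compare the two sides, atom by atom. C8-C6 breaks, and it is the one bond that the drawing loses. No pair of atoms that stands apart on the left is bonded on the right. C9-C6 rises to a double bond, with the ethoxy group at one end and the methoxy group at the other. C7-C9 drops to a single bond. C8-C7 rises to a double bond, so C8 stands between C7 and its oxygen with a double bond to each.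

That much comes from the drawing, and for the rest you need a calculation. Take this as read from here on: the setting, unless another is named: electronic energy, B3LYP-D3(BJ)/def2-SVP, the gas phase, with a barrier measured from the minimum at the reactant end of the path. One more convention: the bond orders are of Wiberg's kind, in the IAO basis.

Now put your eye on C8-C6, the bond that breaks. 2% into the stretch of the path in which the bonds change, the electronic energy at B3LYP-D3(BJ)/def2-SVP in the gas phase stands at 5.6 kcal/mol above the minimum at the reactant end of the path; C8-C6 is 1.65 Å long (bond order 0.82). How does C8-C6 stand further along the stretch? 50% into that stretch the energy stands at 19.8 kcal/mol; C8-C6 is 2.03 Å long (bond order 0.50). The path goes on beyond the point at 50% of that stretch: the energy there is still 13.5 kcal/mol above the minimum at the product end of the path. Next comes a reaction energy that comes to 6.3 kcal/mol between the minima at the two ends of the path, in electronic energy at B3LYP-D3(BJ)/def2-SVP in the gas phase.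

Now, where along the stretch does C8-C6 pass the middle of its change? C8-C6 has made half of its change by 53% of the stretch of the path in which the bonds change. And where does the transition state lie? The transition state is reached at 59% of that stretch. Judged by how far the bond change has come at the transition state, 61% (under 40% early, over 60% late), the transition state is late; the per cent of the stretch says where it lies on the way, which is another measure. The path has a single stage.

So how high is the transition state? The calculation finds a 21.2 kcal/mol barrier above the minimum at the reactant end of the path, in electronic energy at B3LYP-D3(BJ)/def2-SVP in the gas phase. Right beside it stands a 24.3 kcal/mol barrier above the minimum at the reactant end of the path, in electronic energy at ωB97M-V/def2-TZVP//B3LYP-D3(BJ)/def2-SVP in the gas phase.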